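`C[CH:2]=[CH2:1].[N-:5]=[N+:9]=[O:7]`

I start with what is drawn. One molecule is a chain of three atoms, N5, N9 and O7, with a formal negative charge on N5 and a formal positive charge on N9. The other is an alkene, C1 and C2, with a methyl group on C2 and nothing but hydrogen on C1. To fix the names, partner A is `[N-:5]=[N+:9]=[O:7]`, which bears N5, O7 and N9, and partner B is `[CH2:1]=[CH:2]C`, which bears C1 and C2. The product is `C[CH:2]1[CH2:1][O:7][N:9]=[N:5]1`, a ring of five atoms as drawn. So C2-N5 forms and C1-O7 forms. The reacting atoms close a ring of five atoms at the transition state. The nitrogen end goes to the carbon with the methyl group, the oxygen end to the methylene carbon.

What would one expect from the structures alone? The forecaster reasoned that the three-atom chain is a reluctant partner with strong cumulated bonds, and that it must bend to reach the ring. The forecaster judged the pairing of C1 with O7 and C2 with N5 to be the less well matched orientation, so the barrier was expected to be above that of common cycloadditions of this kind. The forecaster thought the nitrogen terminus the more reactive end, so C2-N5 should be further developed at the saddle point and C1-O7 should be the longer contact.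

Now the geometry. The optimised saddle point shows lengths of 2.01 Å for C2-N5 and 2.07 Å for C1-O7 at the transition state. For the carbon-nitrogen contact, the forecast of 2.05 Å for C2-N5 came out 0.04 Å too long, which counts as a hit. The forecast of 2.25 Å for C1-O7 came out 0.18 Å too long.

How far has each bond come? I need a convention here: charges are IAO charges and bond orders are Wiberg bond orders in the IAO basis, at B3LYP-D3(BJ)/def2-SVP. In bond order, C2-N5 stands at 45% of its change in bond order at the transition state, and C1-O7 stands at 37% of its change in bond order. On which bond has the advance, the blind forecast that C2-N5 would be further along than C1-O7 at the transition state has the numbers leaning in its favour: they put C2-N5 ahead, though not by enough on every measure for a firm call. Where does the saddle point lie along the path? In the calculation the saddle point is central, and the path has a single stage.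

What does it cost to bend each partner into shape? Energies need their convention as well: unless something else is named, an energy here is an electronic energy at M06-2X/def2-TZVP on geometries from B3LYP-D3(BJ)/def2-SVP in the gas phase, and a barrier is counted from the complex of the two partners. I commit to the split, where the electronic distortion energy of partner B at B3LYP-D3(BJ)/def2-SVP in the gas phase, 8.6 kcal/mol, is smaller than that of partner A, 34.9 kcal/mol. Which partner gives electrons? At this point partner B has given up 0.16 e of charge at the transition state.

How high is the climb, then? The calculation finds a barrier of 33.6 kcal/mol in electronic energy above the complex of the two partners at M06-2X/def2-TZVP//B3LYP-D3(BJ)/def2-SVP in the gas phase. The step ends with a reaction energy in electronic energy between the minima at the two ends of the path at M06-2X/def2-TZVP//B3LYP-D3(BJ)/def2-SVP in the gas phase that comes to -8.5 kcal/mol. As to the height, the blind forecast of 28.0 kcal/mol for the barrier in electronic energy above the complex of the two partners at M06-2X/def2-TZVP//B3LYP-D3(BJ)/def2-SVP in the gas phase came out 5.6 kcal/mol too low.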